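Start with the bonds in this reaction: `[CH2:8]=[N+:5]=[N-:6].CC(=O)N[C:9](C)=[CH2:3]>>CC(=O)N[C@:9]1(C)[N:6]=[N:5][CH2:8][CH2:3]1`. Two have to be made, C8-C3 and N6-C9. What has to be broken? No bond goes entirely: C8-N5 drops to a single bond, and C3-C9 drops to a single bond. Where do these atoms sit? C8 is the methylene end of the left-hand molecule, with N5 in the middle of the chain and N6 at its end. C3 is the methylene end of the other partner, and C9 carries a methyl group and the nitrogen of the amide group. Join C8 to C3 and N6 to C9, and a ring of five atoms closes in the product: C9, N6, N5, C8 and C3.

The step drawn here, read from left to right, is a 1,3-dipolar cycloaddition of a diazo compound to an alkene. At the saddle point the reacting atoms form a ring of five atoms. That saddle point and the minima on both sides were optimised at B3LYP-D3(BJ)/def2-SVP, and every other level you meet today is a single point on those geometries.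

What is open? How high is the barrier at that level? How far does the number differ at each of the other levels? And what does each level give for the reaction energy?

What follows is electronic energy at B3LYP-D3(BJ)/def2-SVP in the gas phase wherever nothing else is named, with each barrier counted from the separated molecules. For this step the calculation finds a 12.4 kcal/mol barrier in electronic energy above the separated molecules at B3LYP-D3(BJ)/def2-SVP in the gas phase. Now hold the geometries and change the level. Two of the levels share a second basis set. For the first of that pair the calculation gives a 17.6 kcal/mol barrier in electronic energy above the separated molecules at B3LYP/6-31G(d)//B3LYP-D3(BJ)/def2-SVP in the gas phase. Its partner on that basis set has a 10.6 kcal/mol barrier in electronic energy above the separated molecules at B3LYP-D3(BJ)/6-31G(d)//B3LYP-D3(BJ)/def2-SVP in the gas phase. A further basis set brings a 14.4 kcal/mol barrier in electronic energy above the separated molecules at B3LYP-D3(BJ)/def2-TZVP//B3LYP-D3(BJ)/def2-SVP in the gas phase. On that basis set a second functional comes to a 13.5 kcal/mol barrier in electronic energy above the separated molecules at PBE0-D3(BJ)/def2-TZVP//B3LYP-D3(BJ)/def2-SVP in the gas phase. A third functional, on the basis set of the geometries, comes to a 15.7 kcal/mol barrier in electronic energy above the separated molecules at ωB97X-D/def2-SVP//B3LYP-D3(BJ)/def2-SVP in the gas phase.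

What about the two ends of the step? Between reactants and product the calculation has a -33.7 kcal/mol reaction energy in electronic energy between the separate, relaxed molecules of the two sides at B3LYP-D3(BJ)/def2-SVP in the gas phase. In the same order of levels, the pair on the shared basis set brings a -32.1 kcal/mol reaction energy in electronic energy between the separate, relaxed molecules of the two sides at B3LYP/6-31G(d)//B3LYP-D3(BJ)/def2-SVP in the gas phase and a -38.5 kcal/mol reaction energy in electronic energy between the separate, relaxed molecules of the two sides at B3LYP-D3(BJ)/6-31G(d)//B3LYP-D3(BJ)/def2-SVP in the gas phase. Then come a -30.2 kcal/mol reaction energy in electronic energy between the separate, relaxed molecules of the two sides at B3LYP-D3(BJ)/def2-TZVP//B3LYP-D3(BJ)/def2-SVP in the gas phase and a -39.7 kcal/mol reaction energy in electronic energy between the separate, relaxed molecules of the two sides at PBE0-D3(BJ)/def2-TZVP//B3LYP-D3(BJ)/def2-SVP in the gas phase. The list closes with a -40.9 kcal/mol reaction energy in electronic energy between the separate, relaxed molecules of the two sides at ωB97X-D/def2-SVP//B3LYP-D3(BJ)/def2-SVP in the gas phase.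

How far does each barrier stand from the one at the level of the geometries? Take the levels in the order you have just heard. Going from B3LYP-D3(BJ)/def2-SVP to B3LYP/6-31G(d)//B3LYP-D3(BJ)/def2-SVP, in electronic energy in the gas phase, raises the barrier, counted from the separated molecules, by 5.2 kcal/mol. Its partner is next: going from B3LYP-D3(BJ)/def2-SVP to B3LYP-D3(BJ)/6-31G(d)//B3LYP-D3(BJ)/def2-SVP, in electronic energy in the gas phase, lowers the barrier, counted from the separated molecules, by 1.8 kcal/mol. For the further basis set, going from B3LYP-D3(BJ)/def2-SVP to B3LYP-D3(BJ)/def2-TZVP//B3LYP-D3(BJ)/def2-SVP, in electronic energy in the gas phase, raises the barrier, counted from the separated molecules, by 2.0 kcal/mol. With the second functional, going from B3LYP-D3(BJ)/def2-SVP to PBE0-D3(BJ)/def2-TZVP//B3LYP-D3(BJ)/def2-SVP, in electronic energy in the gas phase, raises the barrier, counted from the separated molecules, by 1.1 kcal/mol. And with the third, going from B3LYP-D3(BJ)/def2-SVP to ωB97X-D/def2-SVP//B3LYP-D3(BJ)/def2-SVP, in electronic energy in the gas phase, raises the barrier, counted from the separated molecules, by 3.3 kcal/mol.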